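Start with the ring of five reacting atoms at the saddle point of `CCC/[CH:4]=[S+:1]/[O-:3].FC(F)(F)[C:8]#[CH:6]>>CCC[C@@H:4]1[S:1][O:3][CH:6]=[C:8]1C(F)(F)F`. Which atoms are they? C4, S1 and O3 form the three-atom chain of `CCC/C=[S+]/[O-]`, and C8 and C6 are the two carbons of the triple bond in `C#CC(F)(F)F`.

Look at the sulfur compound with me. C4 carries the propyl chain and one hydrogen, and it is doubly bonded to S1. S1 bears a formal positive charge, and O3, singly bonded to S1, bears a formal negative charge. Now turn to the alkyne: C8 carries the trifluoromethyl group, and C6 is the terminal carbon with its hydrogen.

What has to change on the way to `CCC[C@@H:4]1[S:1][O:3][CH:6]=[C:8]1C(F)(F)F`? You can read that off the product. Walk around its ring: C4 is joined to S1, S1 to O3, O3 to C6, C6 to C8 by a double bond, and C8 back to C4, which makes a ring of five atoms. So two new bonds are needed: C4-C8 forms and O3-C6 forms. Each end of the three-atom chain has found its alkyne carbon: C4 bonds to the carbon with the trifluoromethyl group, and O3 bonds to the terminal carbon. C4-S1 drops to a single bond, and C8-C6 drops to a double bond. And the formal charges? S1 and O3 bear none in the product as drawn. C4 now has four different neighbours, namely hydrogen, the propyl chain, S1 and C8, and the product is drawn with a defined configuration there. All of these changes belong to the same step.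

How high is the barrier to that step?

Energies are electronic, at B3LYP-D3(BJ)/def2-SVP; the barrier is counted from the complex of the two partners; each number in a solvent rests on single points at the gas-phase geometries and is set against the gas phase; 0.5 kcal/mol or less counts as about the same. Over this step, from the complex of the alkyne and the sulfur compound to the saddle point, the calculation gives a barrier of 14.4 kcal/mol in the gas phase. The conductor-like model raises the barrier by 0.5 kcal/mol in acetonitrile and raises it by 0.3 kcal/mol in toluene: both count as about the same as in the gas phase. SMD raises the barrier by 0.1 kcal/mol in acetonitrile and raises it by 0.1 kcal/mol in toluene: both count as about the same as in the gas phase. The conductor-like model and SMD lie within 0.5 kcal/mol of each other in the barrier, for each solvent. The charges are IAO charges. The labelled atoms are C4, S1, O3, C6 and C8 as drawn: C4-C8 and O3-C6 form, C4-S1 drops to a single bond, C8-C6 drops to a double bond, and S1-O3 is drawn single on both sides. The labelled atoms bear 0.40 e less charge, whatever its sign, at the transition state than at the reactant end of the path. Of every 100 steps computed alike whose labelled atoms bear over 0.10 e less charge, signs aside, at the transition state, acetonitrile in the conductor-like model lowers the barrier in 31, leaves it about the same in 36 and raises it in 33: this step is one of the 36 with about the same barrier; in SMD acetonitrile leaves this step's barrier about the same. A basis as small as def2-SVP describes oxidised sulfur poorly. With the geometries unchanged, a better level, ωB97M-V/def2-TZVP, gives this step a gas-phase barrier of 21.8 kcal/mol.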